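The bonds to be made are the ones between the labelled atoms of `c1ccc([C:6]#[N+:9][CH2-:1])cc1.FC(F)(F)C[C:4]#[CH:7]>>FC(F)(F)C[C:4]1=[CH:7][CH2:1][N:9]=[C:6]1c1ccccc1`: C6-C4 and C1-C7. As drawn, from left to right, this step is a 1,3-dipolar cycloaddition of a nitrile ylide to an alkyne. The ylide carries a phenyl group on C6, and C6 is joined by a triple bond to N9, which has the formal plus charge. N9 also holds C1, a methylene carbon with the formal minus charge. The alkyne is terminal: C7 bears its one hydrogen, and C4 bears a methylene group that in turn carries a trifluoromethyl group. The partners join with C6 of the ylide on C4, the alkyne carbon with the side chain, and C1 of the ylide on C7, the alkyne carbon with the hydrogen. The two new bonds close a five-membered ring of C6, C4, C7, C1 and N9, with four carbons and one nitrogen, and the product has no formal charges. C4-C7 drops to a double bond, and the triple bond of the ylide between carbon and nitrogen ends as a double bond. C6 is now a ring carbon bearing the phenyl group, C4 a ring carbon bearing the fluorinated side chain, and C1 a ring methylene between C7 and N9.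
Both barriers are electronic energies in the gas phase, counted from the separated molecules, on geometries from B3LYP-D3(BJ)/def2-SVP. This step's barrier reads 4.2 kcal/mol at B3LYP-D3(BJ)/def2-SVP and 6.8 kcal/mol at ωB97M-V/def2-TZVP, a move by +2.6 kcal/mol. That move has a median of +2.8 kcal/mol in its class (143 steps computed alike) and runs from +2.2 kcal/mol to +3.5 kcal/mol in eight of ten: this step lies inside that span. The barrier at B3LYP-D3(BJ)/def2-SVP with the class's median added came within 0.7 kcal/mol of the barrier at ωB97M-V/def2-TZVP in eight of ten or more of these steps: allow for as much on a next step of the class. This step's own barriers, 4.2 kcal/mol at B3LYP-D3(BJ)/def2-SVP and 6.8 kcal/mol at ωB97M-V/def2-TZVP, differ by 2.6 kcal/mol; once the median is added the distance is 0.2 kcal/mol (the sum: 7.0 kcal/mol): within the allowance. This step belongs to the 143 steps counted.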